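What happens, bond by bond, in `C[C:8](C[C:3](=O)[C:1]#N)=[CH2:6]>>C[C:8]1([C:1]#N)C[C:3](=O)[CH2:6]1`?

Good question, and we can start from the drawing alone. C3 is a carbonyl carbon, and it bears the cyano group through C1. A methylene link joins C3 to C8. C8 carries a methyl group and stands in a double bond to the methylene end C6. In the drawn product, a four-membered ring holds the carbonyl group, and one ring carbon bears both the methyl group and the cyano group. So C3-C6 forms, C8-C1 forms, C3-C1 breaks, and C8-C6 drops to a single bond.

What would one expect from these structures alone? The forecaster reasoned that C6 should attack the carbonyl carbon C3. It thought the methyl group on C8 would help that carbon carry positive charge. It expected C3-C1 to loosen as C3 became tetrahedral. The forecaster concluded that the cyano group would close onto C8 only once C3-C1 was substantially broken. That should give a path with two recognizable stages: ring closure with loss of the cyano group from C3, then capture of the cyano group at C8. The transition state was expected to sit roughly midway, since the shift should span two atoms and the forming ring should hold four. The forecaster expected separated charge with no solvent to support it to add to the barrier. It argued that the forming ring would add to the cost as well.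

Now to the calculation. The level is B3LYP-D3(BJ)/def2-SVP in the gas phase and the energies are given in electronic energy, unless something else is named; a barrier is counted from the minimum at the reactant end of the path. The bond orders are of Wiberg's kind, in the IAO basis.

Let us take the three bonds C3-C1, C3-C6 and C8-C1 and look at each of them. 2% into the stretch of the path in which the bonds change, the electronic energy at B3LYP-D3(BJ)/def2-SVP in the gas phase stands at 18.0 kcal/mol above the minimum at the reactant end of the path; C3-C6 is 2.56 Å long (bond order 0.05), C8-C1 is 2.57 Å long (0.02), C3-C1 is 1.65 Å long (0.86).

Where does the transition state lie? The transition state comes at 54% of the stretch of the path in which the bonds change. The blind forecast that the transition state would be central holds: judged by how far the bond changes have come at the transition state, 49% on average (under 40% early, over 60% late), the transition state is central; the per cent of the stretch says where it lies on the way, which is another measure.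

Do the bonds change together or one after the other? The blind forecast that C3-C1 would change before C8-C1 along the path holds: along the path C3-C1 changes before C8-C1. Bond by bond, C3-C1 is half changed at 37% of the stretch of the path in which the bonds change; C3-C6 is half changed at 56% of that stretch; C8-C1 is half changed at 64% of that stretch. As for the shape of the path, the blind forecast that the path would run in two stages does not hold: the path has a single stage.

How high is the barrier? The calculation gives a barrier in electronic energy above the minimum at the reactant end of the path at ωB97M-V/def2-TZVP//B3LYP-D3(BJ)/def2-SVP in the gas phase that comes to 88.6 kcal/mol. Beside it stands a barrier in electronic energy above the minimum at the reactant end of the path at B3LYP-D3(BJ)/def2-SVP in the gas phase that comes to 90.3 kcal/mol. The blind forecast of 42.0 kcal/mol for the barrier in electronic energy above the minimum at the reactant end of the path at B3LYP-D3(BJ)/def2-SVP in the gas phase came out 48.3 kcal/mol too low.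

Now turn back to C3-C1 and C8-C1, the bonds at the cyano group. 75% into the stretch of the path in which the bonds change, the electronic energy at B3LYP-D3(BJ)/def2-SVP in the gas phase stands at 63.1 kcal/mol above the minimum at the reactant end of the path; C3-C6 is 1.79 Å long (bond order 0.79), C8-C1 is 1.98 Å long (0.70), C3-C1 is 2.39 Å long (0.06). The point at 75% of that stretch is not the path's end: its energy stands 68.5 kcal/mol above the minimum at the product end of the path. The step has a reaction energy in electronic energy between the minima at the two ends of the path at B3LYP-D3(BJ)/def2-SVP in the gas phase that comes to -5.4 kcal/mol.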